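`Cl[C:3]#[N+:8][O-:6].COC(=O)[C:5]1=[CH:7]C(=O)C=CC1=O`

As drawn, a chlorine atom sits directly on C3, the carbon end of `Cl[C:3]#[N+:8][O-:6]`, and a methyl ester sits directly on C5, one of the two alkene carbons of `COC(=O)[C:5]1=[CH:7]C(=O)C=CC1=O`. The other alkene carbon, C7, bears a hydrogen atom. C5 and C7 each have a ring ketone carbon as a neighbour, one ketone group on either side of the C5-C7 double bond. The remaining two carbons of this six-membered ring carry one hydrogen each and are joined by a second carbon-carbon double bond, which stands between the two ketone groups.

The first molecule is a chain of three heavy atoms with chlorine at its carbon end. C3 is joined to N8 by a triple bond, and N8 is joined to O6 by a single bond; N8 has a positive formal charge and O6 a negative one. The second molecule is a para-benzoquinone with the ester as its one substituent.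

In the reaction, the C3-C5 bond forms and the O6-C7 bond forms, so the ends of the chain add across the alkene. In the same step, C5-C7 drops to a single bond, C3-N8 is drawn as a double bond in the product, and the formal charges are gone.

The product is `COC(=O)[C@@:5]12C(=O)C=CC(=O)[C@@H:7]1[O:6][N:8]=[C:3]2Cl`. Its new five-membered ring runs through C3, C5, C7, O6 and N8, and it shares the C5-C7 edge with the six-membered ring. The chlorine remains on C3, now a ring carbon. C5 now carries four carbon neighbours: C3, C7, the ester carbon and a ketone carbon. C7 retains its hydrogen and is bonded to O6, C5 and the other ketone carbon. Both ketone groups and the second carbon-carbon double bond remain in the six-membered ring.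

For this reaction's class there is a card, counted over 54 reactions that we computed ourselves; as drawn, each is a 1,3-dipolar cycloaddition of a nitrile oxide to an alkene, and each has a path that joins its two ends; all of them pair a nitrile oxide with a doubly activated cyclic alkene. At ωB97M-V/def2-TZVP//B3LYP-D3(BJ)/def2-SVP in the gas phase, all energies are electronic; a barrier counts from the separated molecules. On the card the middle eight tenths of the barriers run from 5.1 kcal/mol to 12.6 kcal/mol, around a median of 7.4 kcal/mol. As an estimate for a member left out, the median of the others has a mean absolute error of 2.3 kcal/mol; for 56% of the members it lies within two kcal/mol. Left out in its turn, this reaction is given 7.5 kcal/mol. The barrier from the calculation itself is 5.4 kcal/mol. This barrier lies inside the span in which eight of ten of the card's barriers lie. At 2.1 kcal/mol too high, the estimate's miss is about as large as the card's mean error of 2.3 kcal/mol. At the saddle point, C3-C5: between 2.11 Å and 2.24 Å in eight of ten of the card's reactions, 2.16 Å by the card's estimate, 2.26 Å in the calculation; O6-C7: between 2.20 Å and 2.38 Å in eight of ten of the card's reactions, 2.29 Å by the card's estimate, 2.22 Å in the calculation. As judged by how far its bonds have changed, the saddle point is early.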